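`C/[N+:1]([CH2-:9])=[CH:7]/C.CO[CH:8]=[CH2:5]>>CO[C@@H:8]1[C@H:7](C)[N:1](C)[CH2:9][CH2:5]1`

`C/[N+:1]([CH2-:9])=[CH:7]/[C:4](C)=O.CO[CH:8]=[CH2:5]>>CO[C@H:8]1[C@@H:7]([C:4](C)=O)[N:1](C)[CH2:9][CH2:5]1`

Read from left to right, both reactions drawn here are of one class: each is a 1,3-dipolar cycloaddition of an azomethine ylide to an alkene.

The alkene is the same in the methyl member and the acetyl member: methyl vinyl ether, in which C8 carries the methoxy group and C5 is a terminal methylene carbon. The ylide has the same core in both members. Its nitrogen, N1, bears a methyl group and a formal positive charge. N1 is double-bonded to C7 and single-bonded to C9, a methylene end with a formal negative charge. Two new bonds form in each reaction, C7-C8 and C9-C5, and no atom-to-atom connection is broken as drawn. C8-C5 drops to a single bond, and C7-N1 drops to a single bond as well. The one group that is changed stands directly on C7, an atom that gains a bond. C7 carries a methyl group in the methyl member and an acetyl group, joined through its carbonyl carbon C4, in the acetyl member. Each product is a neutral pyrrolidine, a ring of five atoms: N1, C9, C5, C8 and C7. It has a methyl group on N1, the methoxy group on C8 and the varied group on C7.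

The kind of energy and the medium stay the same throughout: electronic energy, in the gas phase; a barrier means, for both members, the height above the separated molecules; which barrier is the lower is said only for gaps over 1.0 kcal/mol; the geometries come from B3LYP-D3(BJ)/def2-SVP for both levels.

At M06-2X/def2-TZVP the barrier is 5.2 kcal/mol for the methyl member and 7.0 kcal/mol for the acetyl member; the methyl member's is the lower by 1.8 kcal/mol.

At ωB97M-V/def2-TZVP the calculation gives 5.4 kcal/mol for the methyl member and 7.2 kcal/mol for the acetyl member; between the two lies a gap of 1.8 kcal/mol, the methyl member being the lower.

Going from M06-2X/def2-TZVP to ωB97M-V/def2-TZVP, the barrier of the methyl member moves by +0.2 kcal/mol, that of the acetyl member by +0.2 kcal/mol: taken as the acetyl member's barrier less the methyl member's, the gap is +1.8 kcal/mol before the change and after, no move to the tenth.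

Across 93 counted pairs of 110 reactions in this class, 0.2 kcal/mol is the median size of a barrier's move and 0.2 kcal/mol that of a gap's; eight of ten gaps move by 0.4 kcal/mol or less; counted over the 60 pairs whose gap is called at M06-2X/def2-TZVP: the same order at ωB97M-V/def2-TZVP in 56, the other order in none, too close to call in 4; this pair is one of those counted.

When a further pair of the class is taken up, the estimate of the gap at ωB97M-V/def2-TZVP is the gap at M06-2X/def2-TZVP, to within 0.4 kcal/mol in eight cases of ten; a barrier by itself moves by 0.2 kcal/mol in the median, no further than a gap (0.2 kcal/mol); these numbers are on the change of level alone, not on how true either level is.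

Here the gap moves by 0.0 kcal/mol and so lies within the 0.4 kcal/mol that eight of ten keep; and the order stands: the lower barrier is the methyl member's at M06-2X/def2-TZVP and at ωB97M-V/def2-TZVP.

How often such an estimate holds was counted on some computed cases of the class; for further cases it may hold less often.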